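Bonds to make and break, by label, in `O=[S:7]1(=O)[CH2:5][CH:9]=[CH:1][CH:3]=[C:4](Cc2ccccc2)[CH2:8]1>>O=[S:7]=O.c1ccc(C[C:4](/[CH:3]=[CH:1]\[CH:9]=[CH2:5])=[CH2:8])cc1`: C5-S7 and C8-S7 are the two to break, and no pair of atoms gets a bond it lacked.

As drawn, from left to right, this step is a cheletropic loss of sulfur dioxide from a 2,7-dihydrothiepine 1,1-dioxide to a hexa-1,3,5-triene whose middle double bond is cis along the chain.

The left side is one molecule, a seven-membered ring of one sulfur and six carbons. S7 carries two oxygens, and its two ring bonds are to the methylene carbons C5 and C8. The ring's double bonds are C9-C1 and C3-C4, with the single bond C1-C3 between them. The right side is two molecules. One is sulfur dioxide, S7 with those same two oxygens and no bond to carbon. The other is an open chain of six carbons, in the sequence C5, C9, C1, C3, C4, C8, with C5 and C8 as its two ends. Along that chain, C5-C9 rises to a double bond, C1-C3 rises to a double bond and C4-C8 rises to a double bond. C9-C1 drops to a single bond and C3-C4 drops to a single bond. The new double bond C1-C3 is the middle one of the chain. The benzyl group stands on C4, next to C8; on the C5 side the matching position, C9, bears a hydrogen. That benzyl group is the one carbon substituent of the ring.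

The class is one in which one molecule becomes two; a single level serves throughout, B3LYP-D3(BJ)/def2-SVP in the gas phase, for geometries and harmonic frequencies too; both reaction energies are differences between the separate, relaxed molecules of the two sides, product side less reactant side; each species counts as an ideal gas at 1 atm, 298.15 K. In electronic energy the reaction energy is 17.2 kcal/mol, in free energy -0.7 kcal/mol: this step's correction comes to -17.9 kcal/mol. By itself the entropy term is -15.1 kcal/mol: each of the two products has translation and rotation of its own, where the one reactant had a single share; zero-point energy and thermal enthalpy make up the other -2.8 kcal/mol of the correction. Class aside, over 8,144 computed steps in which one molecule becomes two, none larger than 24 non-hydrogen atoms, the corrections centre on a median of -15.1 kcal/mol, with four in five between -17.1 kcal/mol and -13.3 kcal/mol; for a step whose class is not counted, that gives: electronic reaction energy less 15.1 kcal/mol, margin 2.0 kcal/mol. That margin comes from the steps counted, most of which lose a small molecule, and does not hold for every class: many steps that split a molecule take off about 18 kcal/mol. For the 137 steps counted in this class alone the correction has a median of -18.0 kcal/mol and spans -18.7 kcal/mol to -17.6 kcal/mol in four cases of five; this step lies inside that range. With the class known, take 18.0 kcal/mol off a further step's electronic reaction energy to get the one in free energy, with a margin of 0.7 kcal/mol, as far as that range reaches from the median; it is the correction's spread that the margin measures: how accurate the reaction energy is at this level is another matter. On this step the coarser rule gives 2.1 kcal/mol against -0.7 kcal/mol computed: 2.8 kcal/mol apart, outside the coarser rule's margin of 2.0 kcal/mol. By the class's median, 17.2 kcal/mol less 18.0 kcal/mol, the estimate for this step is -0.8 kcal/mol: a gap of 0.1 kcal/mol to the computed -0.7 kcal/mol, inside the class's margin of 0.7 kcal/mol; on this step the class's rule is the closer of the two. For steps of this kind the more reliable ωB97M-V/def2-TZVP puts the electronic reaction energy about 7 kcal/mol higher than B3LYP-D3(BJ)/def2-SVP does, which would make it about +24 kcal/mol for this step. In free energy that makes about +6 kcal/mol, which is uphill, not downhill.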